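Student: Where along the path does the furan ring of `Nc1coc(N)c1` meet its top energy when it closes to `NC1=C[C@]2(N)O[C@H]12`, and how high is that?

Tutor: Start with what the drawings show. The reactant `N[c:2]1o[cH:1][c:5](N)[cH:6]1` is a five-membered ring with one oxygen. C2 and C1 are the two carbons attached to that oxygen. C2 carries an amino group, and C1 carries a hydrogen. C5, next to C1, carries the second amino group, and C6 sits between C5 and C2 with a hydrogen of its own. In the product `N[C@@:2]12O[C@@H:1]1[C:5](N)=[CH:6]2` a new bond C2-C1 forms across the ring. That gives a three-membered ring of C2, C1 and the oxygen, sharing the C2-C1 edge with a four-membered ring of C2, C1, C5 and C6. No bond of the drawing is lost. C5-C6 rises to a double bond, whereas C2-C6 drops to a single bond and C5-C1 drops to a single bond.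

A forecaster who saw only these drawings gave its view ahead of any number. The forecaster reasoned that the conjugated ring with its two amino groups would be costly to give up. It reasoned that two small fused rings would add to the price, and that amino donation would give back only part of it, so the barrier should be very high. The forecaster argued that the product should lie well above the reactant, so the transition state should resemble the bicyclic product. The forecaster thought that one bond forming in one motion should leave no room for a second event on the way.

Now walk the path. A word on conventions comes ahead of the numbers: barriers are counted from the minimum at the reactant end of the path; unless something else is named they are given in electronic energy, in the gas phase, at B3LYP-D3(BJ)/def2-SVP. Also, the bond orders are of Wiberg's kind, in the IAO basis and the charges are IAO charges.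

Look at the distance between the two carbons beside the oxygen on the way up: at 24% of the stretch of the path in which the bonds change the electronic energy at B3LYP-D3(BJ)/def2-SVP in the gas phase is 75.7 kcal/mol above the minimum at the reactant end of the path, with C2-C1 at 1.92 Å (bond order 0.32). Next, keep your eye on the same pair of atoms just beyond the top: at 51% of that stretch the energy is 76.9 kcal/mol, with C2-C1 at 1.76 Å (bond order 0.55).

Between those two points lies the summit, and the transition state comes at 43% of the stretch of the path in which the bonds change. As for the new bond itself, C2-C1 reaches half of its change at 45% of that stretch. On the position of the summit, the blind forecast that the transition state would be late does not hold: judged by how far the bond changes have come, the transition state is central.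

How high is it, then? At the top the calculation finds a barrier in electronic energy above the minimum at the reactant end of the path at B3LYP-D3(BJ)/def2-SVP in the gas phase that comes to 77.2 kcal/mol. A single-point energy on the same geometries yields a barrier in electronic energy above the minimum at the reactant end of the path at ωB97M-V/def2-TZVP//B3LYP-D3(BJ)/def2-SVP in the gas phase that comes to 75.1 kcal/mol. Concerning the height, the blind forecast of 65.0 kcal/mol for the barrier in electronic energy above the minimum at the reactant end of the path at B3LYP-D3(BJ)/def2-SVP in the gas phase came out 12.2 kcal/mol too low.

What remains is the form of the path as a whole. The blind forecast that the path would run in one stage holds: the path has a single stage.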